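A: Faced with `C=[C:8]([O:5][CH3:9])[NH:6]N>>N[NH:6][CH3:9].C=[C:8]=[O:5]`, the forecaster thought of a fragmentation coupled to a group transfer.

B: Take me through the drawn structures before we go further.

A: In the reactant the methyl carbon C9 is bonded to O5, O5 to C8, and C8 to N6. C9-O5 breaks and N6-C8 breaks. C9-N6 forms, and C8-O5 rises to a double bond. The reacting atoms C9, O5, C8 and N6 form a ring of four atoms at the transition state. The products are `CNN` and `C=C=O`.

B: How did the forecaster think about the climb?

A: The forecaster pictured the methyl carbon bonded to both heteroatoms inside that ring. The forecaster judged such four-centre alkyl shifts strongly disfavoured. It reasoned that the geometry would force poor overlap at the migrating carbon. It argued that the nitrogen would have to attack from nearly the same side from which the oxygen departs.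

B: Did anything count in favour?

A: It thought N6 a reasonably good nucleophile, and it thought the developing ketene would gain some stabilisation. It reasoned that a strong carbon-nitrogen bond would still break with only partial compensation. The forecaster guessed one figure for the barrier from all this.

B: And the geometry at the top?

A: The forecaster expected the methyl transfer to be roughly symmetric. It guessed a figure for C9-O5 from that picture. The forecaster expected N6-C8 to stretch less than the methyl bonds. It reasoned that ketene formation should come behind the charge shift onto oxygen.

B: And the look of the saddle point as a whole?

A: The forecaster judged that it would be central with the methyl still shared.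

B: Now the calculation. How are its energies counted?

A: Unless something else is named, an energy here is an electronic energy at M06-2X/def2-TZVP on geometries from B3LYP-D3(BJ)/def2-SVP in the gas phase, and a barrier is counted from the minimum at the reactant end of the path. The calculation arrives at a barrier of 72.2 kcal/mol in electronic energy above the minimum at the reactant end of the path at M06-2X/def2-TZVP//B3LYP-D3(BJ)/def2-SVP in the gas phase. The blind forecast of 60.0 kcal/mol for the barrier in electronic energy above the minimum at the reactant end of the path at M06-2X/def2-TZVP//B3LYP-D3(BJ)/def2-SVP in the gas phase came out 12.2 kcal/mol too low.

B: And the balance of the whole step?

A: The step carries a reaction energy in electronic energy between the minima at the two ends of the path at M06-2X/def2-TZVP//B3LYP-D3(BJ)/def2-SVP in the gas phase that comes to 7.0 kcal/mol.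

B: What about C9-O5?

A: Along the path the computed structures have C9-O5 measuring 1.42 Å at the reactant end of the path, then C9-O5 measuring 2.11 Å at the transition state. The forecast of 2.05 Å for C9-O5 came out 0.06 Å too short, which counts as a hit.

B: And N6-C8?

A: The optimised geometries give N6-C8 measuring 1.39 Å at the reactant end of the path, then N6-C8 measuring 1.46 Å at the transition state. The forecast of 1.90 Å for N6-C8 came out 0.44 Å too long.

B: The bond being made?

A: Here the path has C9-N6 measuring 2.15 Å, then C9-N6 measuring 1.45 Å at the product end of the path.

B: Now the bond orders.

A: Bond orders are Wiberg bond orders in the IAO basis and charges are IAO charges, at B3LYP-D3(BJ)/def2-SVP. The two bonds at C9 show a bond order of 0.40 for C9-N6 at the transition state and a bond order of 0.38 for C9-O5. At C8 the calculation has a bond order of 0.93 for N6-C8 and a bond order of 1.31 for C8-O5. The bond order of C9-O5 at the transition state, 0.38, is smaller than that of N6-C8, 0.93.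

B: How far has each bond come?

A: C9-O5 stands at 60% of its change in bond order at the transition state, and C9-N6 stands at 39% of its change in bond order. N6-C8 stands at 17% of its change in bond order.

B: In what sequence do they move?

A: As for the sequence, along the path C9-O5 changes before N6-C8, and along the path C9-N6 changes before N6-C8. The path runs in one stage, with a synchronicity of 0.72 at the transition state.

B: And the position of the saddle point?

A: On average the three forming and breaking bonds stand at 39% of their change in bond order at the transition state. The blind forecast that the transition state would be central does not hold: the saddle point is early.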